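The question is what the step `CN(C)C(=O)C(C)(C)[c:3]1[n:1][s:4][c:5](=O)[o:2]1>>CN(C)C(=O)C(C)(C)[C:3]#[N+:1][S-:4].O=[C:5]=[O:2]` does to its bonds and where it stands in its class.

As drawn, from left to right, this step is a loss of carbon dioxide from a 1,3,4-oxathiazol-2-one to a nitrile sulfide.

Two bonds have to break, C3-O2 and S4-C5, and no pair of atoms that stands apart in the reactant is joined in the products. What is new on the product side lies between atoms already bonded: C5-O2 rises to a double bond, and C3-N1 is drawn as a triple bond in the product. The reactant is one molecule with a five-membered ring of two carbons, one nitrogen, one oxygen and one sulfur. Inside that ring, C3 is bonded to N1 and O2, S4 to N1 and C5, and C5 to O2. Outside the ring, C5 bears a carbonyl oxygen that has no label, and C3 bears a side chain: a carbon with two methyl groups and a dimethylamide group. The products are two separate molecules. One is carbon dioxide, in which C5 holds O2 and the unlabelled oxygen by two double bonds. The other is an open chain that ends in C3, N1 and S4 in a row: the side chain stands on C3, N1 carries a formal positive charge, and S4, with N1 as its single neighbour, carries a formal negative charge.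

Electronic energies in the gas phase are used throughout; one set of geometries, optimised at B3LYP-D3(BJ)/def2-SVP, serves both levels; by reaction energy is meant the difference between the separate, relaxed molecules of the two sides. For this step the calculation gives a reaction energy of 10.2 kcal/mol at B3LYP/def2-SVP and of 15.9 kcal/mol at B3LYP-D3(BJ)/def2-SVP; the shift is +5.7 kcal/mol. Among the 261 steps counted for this class, the median shift is +4.8 kcal/mol and eight of ten fall between +4.5 kcal/mol and +5.3 kcal/mol; this step is among those counted and lies over that span. For a further step of this class, add 4.8 kcal/mol to its reaction energy at B3LYP/def2-SVP to estimate the one at B3LYP-D3(BJ)/def2-SVP, with a margin of 0.5 kcal/mol (how far the span above reaches from its median); it is the shift's spread that the margin measures: how near either level comes to the true value is another matter. Worked on this step, 10.2 kcal/mol plus 4.8 kcal/mol makes 15.0 kcal/mol; the calculation at B3LYP-D3(BJ)/def2-SVP has 15.9 kcal/mol; 0.9 kcal/mol apart, outside the margin.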